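The forecaster thought at once of a cycloaddition in which two partners close a ring. The forecaster reasoned that the trifluoromethyl group should make the carbon end of its partner a good electrophile, which should bring the barrier down. It reasoned further that the outer alkene carbon would be the natural mate for that carbon end. The forecaster argued that the pairing asked about would instead press two substituents against the trifluoromethyl group, and that this should cost some energy. On the geometry the forecaster assumed that the carbon-carbon bond would normally run closer than the nitrogen-carbon bond. It thought that the substituted alkene carbon would be kept at a distance while the free methylene end could come in closer. The forecaster concluded that the two forming bonds should come out alike in length, with the carbon-carbon one expected a shade under the other. The forecaster judged that the step would release much energy, so the saddle point should come with both bonds still long.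

What has to be fixed before any of this can be tested? The names of the molecules and the atoms: partner A is `C[N-:1][N+:5]#[C:2]C(F)(F)F`, which bears N1, C2 and N5, and partner B is `[CH2:9]=[C:3](C)CO`, which bears C3 and C9. As drawn, the reaction is `C[N-:1][N+:5]#[C:2]C(F)(F)F.C[C:3](CO)=[CH2:9]>>C[N:1]1[N:5]=[C:2](C(F)(F)F)[C@@:3](C)(CO)[CH2:9]1`. C2-C3 forms and N1-C9 forms, and the product `CN1C[C@](C)(CO)C(C(F)(F)F)=N1` holds a ring of five atoms. The reacting atoms at the transition state likewise form a ring of five atoms.

How long are the new bonds at the saddle point? The optimised structure has C2-C3 measuring 2.39 Å at the transition state. The forecast of 2.30 Å for C2-C3 was 0.09 Å too short, which counts as a hit. The other contact appears with N1-C9 measuring 2.43 Å. On this second distance, the forecast of 2.35 Å for N1-C9 was 0.08 Å too short, which counts as a hit. For scale, the path ends with C2-C3 measuring 1.53 Å at the product end of the path and N1-C9 measuring 1.46 Å.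

A length alone does not tell how much bonding there is, and a definition is needed: charges are IAO charges and bond orders are Wiberg bond orders in the IAO basis, at B3LYP-D3(BJ)/def2-SVP. By that count, the bond order of C2-C3 at the transition state, 0.22, and that of N1-C9, 0.20, are about the same. The alkene keeps a C3-C9 bond order of 1.66 at the transition state. How far along is the whole change? In the calculation, on average the two forming bonds stand at 22% of their change in bond order, with a synchronicity of 0.96 at the transition state. As to the place of the saddle point on the path, the blind forecast that the transition state would be early holds: the saddle point is early.

What does bending the molecules cost, and what comes back? An energy needs its convention: the level is ωB97M-V/def2-TZVP//B3LYP-D3(BJ)/def2-SVP in the gas phase and the energies are given in electronic energy with zero-point energy, unless something else is named; a barrier is counted from the separated molecules. On the cost side, the electronic distortion energy of partner A at B3LYP-D3(BJ)/def2-SVP in the gas phase, 11.6 kcal/mol, is larger than that of partner B, 5.2 kcal/mol. Against this stands an electronic interaction energy of -15.4 kcal/mol between the two distorted partners at the transition state at B3LYP-D3(BJ)/def2-SVP in the gas phase. Where does the path end in energy? The calculation finds a reaction energy in electronic energy with zero-point energy between the separate, relaxed molecules of the two sides at ωB97M-V/def2-TZVP//B3LYP-D3(BJ)/def2-SVP in the gas phase that comes to -70.2 kcal/mol.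

How high is the climb? At the geometry level the answer is a barrier of 1.5 kcal/mol in electronic energy above the separated molecules at B3LYP-D3(BJ)/def2-SVP in the gas phase. The refined treatment yields a barrier of 9.4 kcal/mol in electronic energy with zero-point energy above the separated molecules at ωB97M-V/def2-TZVP//B3LYP-D3(BJ)/def2-SVP in the gas phase. The blind forecast of 13.0 kcal/mol for the barrier in electronic energy with zero-point energy above the separated molecules at ωB97M-V/def2-TZVP//B3LYP-D3(BJ)/def2-SVP in the gas phase was 3.6 kcal/mol too high.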